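The question is how high the barrier of the step `[H]/[N:1]=[CH:3]/C[CH2:7]C.C[C-:2]=[NH2+:10]>>[H]/[N:10]=[CH:2]\C.C[CH:7]1C[CH:3]1[NH2:1]` is, and how far that number differs from one level of theory to another.

Three bonds have to form: C2-H7, C3-C7 and N1-H10. Two have to break: C7-H7 and H10-N10. C3-N1 drops to a single bond. The structures show what this means for each partner. In `[H]/[N:1]=[CH:3]/C[CH2:7]C`, C3 carries the double bond to N1, and one methylene carbon separates it from C7, which bears the methyl group and H7. In `C[C-:2]=[NH2+:10]`, C2 has a formal negative charge and N10, which holds H10, a formal positive charge. So H7 passes from C7 to C2, H10 passes from N10 to N1, and C7 bonds to C3, all in the same step. One product is `[H]/[N:10]=[CH:2]\C`, in which C2 keeps its double bond to N10. The other is `CC1CC1N`, which has a three-membered carbon ring and an amino group.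

The saddle point and the minima on both sides were optimised at B3LYP-D3(BJ)/def2-SVP, and every other level here is a single point on those geometries. What barrier and what reaction energy does the optimisation level give? What does each of the other levels give on the same geometries?

What follows is electronic energy at B3LYP-D3(BJ)/def2-SVP in the gas phase wherever nothing else is named, with each barrier counted from the separated molecules. For this step the calculation arrives at a barrier of 24.8 kcal/mol in electronic energy above the separated molecules at B3LYP-D3(BJ)/def2-SVP in the gas phase. Between the two sides it finds a reaction energy in electronic energy between the separate, relaxed molecules of the two sides at B3LYP-D3(BJ)/def2-SVP in the gas phase that comes to -21.8 kcal/mol.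

The next level to take keeps the basis set of the optimisation. Its single points yield a barrier of 30.0 kcal/mol in electronic energy above the separated molecules at B3LYP/def2-SVP//B3LYP-D3(BJ)/def2-SVP in the gas phase. Set against B3LYP-D3(BJ)/def2-SVP, B3LYP/def2-SVP//B3LYP-D3(BJ)/def2-SVP raises the barrier, counted from the separated molecules, by 5.2 kcal/mol, both in electronic energy in the gas phase. For the two sides, the same level has a reaction energy in electronic energy between the separate, relaxed molecules of the two sides at B3LYP/def2-SVP//B3LYP-D3(BJ)/def2-SVP in the gas phase that comes to -21.8 kcal/mol.

Now the basis set changes as well. The next level differs from the optimisation level in both parts of its name. What does it give for this saddle point? Its single points come to a barrier of 36.0 kcal/mol in electronic energy above the separated molecules at M06-2X/def2-TZVP//B3LYP-D3(BJ)/def2-SVP in the gas phase. Set against B3LYP-D3(BJ)/def2-SVP, M06-2X/def2-TZVP//B3LYP-D3(BJ)/def2-SVP raises the barrier, counted from the separated molecules, by 11.3 kcal/mol, both in electronic energy in the gas phase. The two sides stand apart by a reaction energy in electronic energy between the separate, relaxed molecules of the two sides at M06-2X/def2-TZVP//B3LYP-D3(BJ)/def2-SVP in the gas phase that comes to -25.7 kcal/mol.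

The last level keeps that basis set and takes another method. On the same geometries the calculation has a barrier of 38.2 kcal/mol in electronic energy above the separated molecules at ωB97M-V/def2-TZVP//B3LYP-D3(BJ)/def2-SVP in the gas phase. For the two sides it has a reaction energy in electronic energy between the separate, relaxed molecules of the two sides at ωB97M-V/def2-TZVP//B3LYP-D3(BJ)/def2-SVP in the gas phase that comes to -22.4 kcal/mol. Set against B3LYP-D3(BJ)/def2-SVP, ωB97M-V/def2-TZVP//B3LYP-D3(BJ)/def2-SVP raises the barrier, counted from the separated molecules, by 13.5 kcal/mol, both in electronic energy in the gas phase.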